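`[H]/N=[C:9](/C)[CH2:7][N:5]=[O:6]`

C9-N5 forms and C7-C9 breaks in `[H]/N=[C:9](/C)[CH2:7][N:5]=[O:6]>>[H]/N=[C:9](/C)[N+:5]([O-:6])=[CH2:7]`; the question is how far apart two kinds of calculation place the barrier of this step, and what to allow for on a next step of its class. The steps classed with this one are steps that start from one molecule, taken from a public data set and computed anew; they share one pattern of bonds with it: a carbon-nitrogen bond forms, a carbon-carbon bond breaks, a carbon-nitrogen single bond becomes a double bond and a nitrogen-oxygen double bond becomes a single bond. For the class it counts which bonds change and which of them share an atom, nothing else in the molecule; no member has more than 9 non-hydrogen atoms. The reactant is an open-chain nitroso compound with no ring and no formal charge. C9 is the imine carbon: it carries a methyl group and a double bond to a nitrogen that bears one hydrogen. C7 is a methylene group between C9 and N5, and N5 carries the double bond to O6. The imine carbon passes from C7 to N5. C7-N5 rises to a double bond and N5-O6 drops to a single bond. At the saddle point C7, N5 and C9 form a three-membered ring, and O6 lies outside it. The product is a nitrone: N5 bears a formal positive charge and O6 a formal negative one. C7 is now a methylene end bonded to N5 alone, and C9 bears N5 beside its methyl group and imine nitrogen. The geometries come from B3LYP-D3(BJ)/def2-SVP; the barriers, electronic energies in the gas phase, count from the minimum at the reactant end of the path. This step's barrier is 41.3 kcal/mol at B3LYP-D3(BJ)/def2-SVP and 46.5 kcal/mol at ωB97M-V/def2-TZVP: it moves by +5.2 kcal/mol. In its class, 33 steps computed alike, the same change comes to +4.0 kcal/mol in the median and to between +2.6 kcal/mol and +5.7 kcal/mol in eight of ten: this step lies inside that span. The barrier at ωB97M-V/def2-TZVP of a next step computed alike is estimated by its barrier at B3LYP-D3(BJ)/def2-SVP with the class's median added, give or take 1.7 kcal/mol: the sum lay that near in eight of ten or more of the steps counted. With nothing added this step's barriers at B3LYP-D3(BJ)/def2-SVP and at ωB97M-V/def2-TZVP lie 5.2 kcal/mol apart; with the median added the sum reads 45.3 kcal/mol and misses by 1.2 kcal/mol: within the allowance. This step belongs to the 33 steps counted.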